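Start with what sits on the reacting atoms, as drawn in `C/[N+:2]([O-:4])=[CH:7]/C#N.C/[CH:3]=[N:1]/C>>C[N:2]1[O:4][C@H:3](C)[N:1](C)[C@@H:7]1C#N`. The step drawn here, read from left to right, is a 1,3-dipolar cycloaddition of a nitrone to an imine.

Nitrone side, `C/[N+:2]([O-:4])=[CH:7]/C#N`: N2 carries the formal positive charge, bears a methyl group, holds O4 with its formal negative charge, and is double-bonded to C7. O4 bears nothing else. C7 holds one hydrogen and the cyano group, so a carbon-nitrogen triple bond stands right next to a reacting atom.

Imine side, `C/[CH:3]=[N:1]/C`: C3 is double-bonded to N1. C3 holds a methyl group and one hydrogen, and N1 holds a methyl group and nothing else.

Tally for my own use: methyl groups on N2, C3 and N1, three in all, one on each. The cyano group on C7 is the one substituent on a reacting atom that is neither a methyl group nor a hydrogen. Keep the labels straight: N2, O4 and C7 come from the nitrone, N1 and C3 from the imine.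

Now the bonds. Two bonds form between the partners. C7-N1 forms from the carbon end of the nitrone to the nitrogen of the imine. O4-C3 forms from the nitrone oxygen to the imine carbon. Inside the partners, C7-N2 drops to a single bond, and N1-C3 drops to a single bond. Both new bonds belong to the same step as drawn, and every atom of both molecules turns up in the product.

The product is `C[N:2]1[O:4][C@H:3](C)[N:1](C)[C@@H:7]1C#N`. Walk round it: N2, O4, C3, N1, C7 and back to N2, a five-membered ring. The formal charges on N2 and O4 are gone. C7 now sits between the two ring nitrogens and still holds its hydrogen and the cyano group. C3 sits between O4 and N1 and still holds its hydrogen and methyl group. C3 and C7 are both stereocentres as drawn, and all three methyl groups stay on the atoms that bore them.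

At the saddle point the reacting atoms form a ring of five atoms, and the shape is exo. How far have C7-N1 and O4-C3 come at that point?

Energies are electronic, at B3LYP-D3(BJ)/def2-SVP in the gas phase, counted from the complex of the two partners; how far a bond has come means the share made of its change in Wiberg bond order between the path's two ends. The barrier comes to 19.1 kcal/mol, the reaction energy to -10.1 kcal/mol. At the saddle point C7-N1 measures 1.95 Å (bond order 0.45) and O4-C3 measures 2.06 Å (bond order 0.37). The 70 steps of its class, computed alike, have a median of 44% for how far the two forming bonds have come at the saddle point, and eight of ten lie between 41% and 47%; here it is 42% on the mean: this step lies at the lower edge of that span, within a point of its end. These steps split at their median reaction energy, -11.9 kcal/mol: the more downhill half has its saddle points at a median of 43%, the other half at 45%: in this class the bonds have come less far at the saddle points of the more downhill steps; this step is of the less downhill half. Three classes computed alike, in the order of their median reaction energies, each with that median and with the median of how far the bonds have come at its saddle points: 156 steps of the kind a 1,3-dipolar cycloaddition of an azide to an alkyne: -66.5 kcal/mol, 22%; this step's own class, 70 steps: -11.9 kcal/mol, 44%; 77 steps of the kind a 1,5-electrocyclisation of a vinyldiazo compound to a 3H-pyrazole: -3.9 kcal/mol, 41%. A next step of this step's class has 3 points to allow for around the class's median: eight of ten or more of its steps keep within that; less far the more downhill that next step is. At the more reliable ωB97M-V/def2-TZVP the median reaction energy for the 1,5-electrocyclisation of a vinyldiazo compound to a 3H-pyrazole would be about -11 kcal/mol in place of -3.9 kcal/mol.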